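`C[C:2](=[O:3])[SiH2:5]c1ccc([N+](=O)[O-])cc1`

Look at the acyl carbon first. C2 carries a methyl group, the double bond to O3 and the silicon Si5, and Si5 in turn carries two hydrogens and a benzene ring with a nitro group para to the silicon. So the silicon stands right next to the carbonyl group, one atom away from the oxygen it is headed for.

Drawn out, the step is `C[C:2](=[O:3])[SiH2:5]c1ccc([N+](=O)[O-])cc1>>C[C:2][O:3][SiH2:5]c1ccc([N+](=O)[O-])cc1`. As drawn, from left to right, this step is a 1,2-shift of silicon from carbon to oxygen in an acylsilane.

Reading across the arrow, Si5-O3 forms and Si5-C2 breaks, and C2-O3 drops to a single bond. The methyl group stays on C2, and the two hydrogens and the ring stay on Si5. That leaves C2 on the right-hand side with two bonds drawn, one to the methyl carbon and one to O3, and no hydrogen on it.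

Anyone putting a silicon group on a carbonyl carbon has plain questions here. How much energy does it take to reach the saddle point? How do the two sides compare in energy? And how far do those numbers differ when the level of theory changes?

The saddle point and the minima on both sides were optimised at B3LYP-D3(BJ)/def2-SVP in the gas phase, and every other level here is a single point on those structures. Barriers are counted from the reactant at its lowest located minimum; unless something else is named they are given in electronic energy, in the gas phase, at B3LYP-D3(BJ)/def2-SVP. The step comes out of the calculation with a 34.8 kcal/mol barrier in electronic energy above the reactant at its lowest located minimum at B3LYP-D3(BJ)/def2-SVP in the gas phase. Between its two ends stands a reaction energy of 33.1 kcal/mol in electronic energy between the separate, relaxed molecules of the two sides at B3LYP-D3(BJ)/def2-SVP in the gas phase.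

Now keep the basis set and take the dispersion term away. The single point on the same structures leaves a 34.2 kcal/mol barrier in electronic energy above the reactant at its lowest located minimum at B3LYP/def2-SVP//B3LYP-D3(BJ)/def2-SVP in the gas phase. For the two ends of the step, it gives a reaction energy of 32.2 kcal/mol in electronic energy between the separate, relaxed molecules of the two sides at B3LYP/def2-SVP//B3LYP-D3(BJ)/def2-SVP in the gas phase. At B3LYP-D3(BJ)/def2-SVP, in electronic energy, the D3(BJ) dispersion term moves the barrier, counted from the reactant at its lowest located minimum, by 0.6 kcal/mol, which counts as about the same.

Next the dispersion term goes back in, and the basis set is the thing that changes. This single point returns a 31.0 kcal/mol barrier in electronic energy above the reactant at its lowest located minimum at B3LYP-D3(BJ)/def2-TZVP//B3LYP-D3(BJ)/def2-SVP in the gas phase. The two ends of the step now come with a reaction energy of 29.4 kcal/mol in electronic energy between the separate, relaxed molecules of the two sides at B3LYP-D3(BJ)/def2-TZVP//B3LYP-D3(BJ)/def2-SVP in the gas phase. Going from B3LYP-D3(BJ)/def2-SVP to B3LYP-D3(BJ)/def2-TZVP//B3LYP-D3(BJ)/def2-SVP, in electronic energy in the gas phase, lowers the barrier, counted from the reactant at its lowest located minimum, by 3.8 kcal/mol.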